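Start with what the drawing shows, and take nothing more from it yet. Two ketones are on the bench of the mind, `[O:2]=[C:3](C1OCCO1)C(F)(F)F` and `[O:2]=[C:3](C1CCCC1)C(F)(F)F`. In both, the carbonyl carbon C3 carries a trifluoromethyl group and one further group. In the first, that group is a 1,3-dioxolan-2-yl ring, attached through the carbon that stands between its two ring oxygens. In the second, it is a cyclopentyl ring, with carbon at every ring position. The partner in both is methanol, `CO`.

For the first ketone the step is drawn as `[CH3:9][OH:6].FC(F)(F)[C:3](C1OCCO1)=[O:2]>>[CH2:9]=[O:6].FC(F)(F)[C@H:3](C1OCCO1)[OH:2]`, and the second differs at that one group. Two bonds form, H9-C3 and H6-O2, and two break, H9-C9 and O6-H6. C3-O2 drops to a single bond, and C9-O6 rises to a double bond. The group that varies sits directly on C3, an atom that gains a bond.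

What would one have said from this alone? The forecaster reasoned that the step would turn on how readily C3 accepts H9. It reasoned that the cyclopentyl ring would donate density weakly into the carbonyl and that the ketone would be stabilised. The forecaster argued that the two ring oxygens of the other group would withdraw density and that C3 would be more positive in a less stable ketone. It expected a ring oxygen to offer a weak extra contact to H6 at the transition state. The forecaster concluded that the 1,3-dioxolan-2-yl member would have the lower barrier, and it guessed a definite size for the gap.

How high are the two barriers? Unless something else is named, barriers are counted from the separated molecules and given in electronic energy, in the gas phase, at ωB97M-V/def2-TZVP//B3LYP-D3(BJ)/def2-SVP. The blind forecast that the 1,3-dioxolan-2-yl member would have the lower barrier holds: the barrier in electronic energy above the separated molecules at ωB97M-V/def2-TZVP//B3LYP-D3(BJ)/def2-SVP in the gas phase for the cyclopentyl member, 27.6 kcal/mol, is higher than that for the 1,3-dioxolan-2-yl member, 23.6 kcal/mol. The calculation sets the two members apart in one figure: the barrier in electronic energy above the separated molecules at ωB97M-V/def2-TZVP//B3LYP-D3(BJ)/def2-SVP in the gas phase of the cyclopentyl member lies 4.0 kcal/mol above that of the 1,3-dioxolan-2-yl member. On the size of that gap, the blind forecast of 3.0 kcal/mol for the gap by which the 1,3-dioxolan-2-yl member would lie below the other, both barriers taken in electronic energy above the separated molecules at ωB97M-V/def2-TZVP//B3LYP-D3(BJ)/def2-SVP in the gas phase, came out 1.0 kcal/mol too small, which counts as a hit.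

Does a gap in energy say anything about the bonds? That needs a look at each transition state, bond by bond. For that look, the bond orders are of Wiberg's kind, in the IAO basis and the charges are IAO charges, at B3LYP-D3(BJ)/def2-SVP. Start at C3, where the group stands, and with the hydrogen H9 that arrives there. How do the two bonds around H9 compare in the 1,3-dioxolan-2-yl member? H9-C9 and H9-C3 are about equally far along at the transition state of the 1,3-dioxolan-2-yl member. And the two bonds around H6 in that member? At the transition state of the 1,3-dioxolan-2-yl member, H6-O2 and O6-H6 are about equally far along. The cyclopentyl member needs one sentence: H9-C3, H6-O2, H9-C9 and O6-H6 are about equally far along at the transition state of the cyclopentyl member. Where on the path do the two stand? The transition state is central in both members. What of the remaining measures at that point? The two members are about the same in the mean share of their change in bond order that the four forming and breaking bonds have made, the charge on H9, the charge on C9, the charge on O6, the charge on H6, the charge on O2 and the synchronicity, all at the transition state.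

That leaves C3, the atom that carries the varied group. The charge on C3 at the transition state of the cyclopentyl member, 0.22 e, is more positive than that at the transition state of the 1,3-dioxolan-2-yl member, 0.17 e. Where does each step end, once the two products stand apart? The reaction energy in electronic energy between the separate, relaxed molecules of the two sides at ωB97M-V/def2-TZVP//B3LYP-D3(BJ)/def2-SVP in the gas phase for the cyclopentyl member, 0.4 kcal/mol, is higher than that for the 1,3-dioxolan-2-yl member, -6.5 kcal/mol. One check remains, at the geometry's own level. The barrier in electronic energy above the separated molecules at B3LYP-D3(BJ)/def2-SVP in the gas phase for the 1,3-dioxolan-2-yl member, 13.8 kcal/mol, is lower than that for the cyclopentyl member, 18.1 kcal/mol.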